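What do the drawn structures alone tell us? Partner A is `[N-:4]=[N+:5]=[N:9]c1ccccc1Cl`, which bears N4, N5 and N9, and partner B is `[CH2:2]=[CH:1]C(N)=O`, which bears C1 and C2. In the azide the three nitrogens stand in a row: N9 carries the ring with the chlorine next to the point of attachment, N5 is the middle atom with the formal positive charge, and N4 is the free end. In the alkene C1 carries the amide group and C2 is a plain methylene end. The product is a ring of five atoms as drawn, so two new bonds are needed. N9-C1 forms and N4-C2 forms, and C1-C2 and N5-N9 each drop to a single bond.

What would one say before any number is at hand? The forecaster reasoned that the free end of the azide would reach for the unsubstituted carbon as the leading contact. It thought that the ring on N9 and the amide group on C1 would hold back the other contact. N4-C2 was therefore expected to be the tighter and the further along of the two at the saddle point, and N9-C1 was expected to be noticeably more stretched. For the height of the climb, the forecaster argued that an amide-bearing alkene should help an azide only slightly, and that the chlorine should take some donation away from the azide.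

Now the geometry has to be known. At the saddle point, where the amide carbonyl is s-cis to the C1-C2 bond and the reacting atoms close a ring of five, N9-C1 at the transition state, 2.21 Å, is longer than N4-C2, 2.02 Å. On the contact at the aryl-bearing nitrogen, the blind forecast of 2.32 Å for N9-C1 at the transition state was 0.11 Å too long, which counts as a hit. The forecast of 2.10 Å for N4-C2 was 0.08 Å too long, which counts as a hit.

Distances do not say how much bonding is there, and that takes a definition: bond orders are Wiberg bond orders in the IAO basis and charges are IAO charges, at B3LYP-D3(BJ)/def2-SVP. With it, the optimised structure has an N9-C1 bond order of 0.29 at the transition state and an N4-C2 bond order of 0.43. As to rank between the two contacts, the blind forecast that N4-C2 would be further along than N9-C1 at the transition state has the numbers leaning in its favour: they put N4-C2 ahead, though not by enough on every measure for a firm call. Where between the two ends does the saddle point lie? By the average, the two forming bonds have made 37% of their change in bond order on average at the transition state, and this is an early transition state.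

How high is it, and from where is that counted? A convention comes before any energy: unless something else is named, an energy here is an electronic energy at ωB97M-V/def2-TZVP on geometries from B3LYP-D3(BJ)/def2-SVP in the gas phase, and a barrier is counted from the separated molecules. The calculation finds a barrier of 14.1 kcal/mol in electronic energy above the separated molecules at ωB97M-V/def2-TZVP//B3LYP-D3(BJ)/def2-SVP in the gas phase. Where does the step end? The ring closure comes with a reaction energy of -29.9 kcal/mol in electronic energy between the separate, relaxed molecules of the two sides at ωB97M-V/def2-TZVP//B3LYP-D3(BJ)/def2-SVP in the gas phase. Concerning the height, the blind forecast of 18.0 kcal/mol for the barrier in electronic energy above the separated molecules at ωB97M-V/def2-TZVP//B3LYP-D3(BJ)/def2-SVP in the gas phase was 3.9 kcal/mol too high.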